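Start with what sits on the reacting atoms in the step as drawn: `C/[N:1]=[N+:7](\C)[N-:2]C(=O)C(F)(F)F.CO[C:5]#[C:3]C>>CO[C:5]1=[C:3](C)[N:2](C(=O)C(F)(F)F)[N:7](C)[N:1]1C`. As drawn, from left to right, this step is a 1,3-dipolar cycloaddition of an azimine to an alkyne.

The azimine, `C/[N:1]=[N+:7](\C)[N-:2]C(=O)C(F)(F)F`, is a chain of three nitrogens: N1, N7 and N2. N1 stands at one end of the chain and bears a methyl group. N7 is the middle nitrogen; it bears a methyl group of its own and carries the formal positive charge. N2 stands at the other end and carries the formal negative charge. Its substituent is a trifluoroacetyl group: the carbonyl carbon is bonded directly to N2, and the carbon next along holds three fluorines. The chain is drawn with a double bond between N1 and N7 and a single bond between N7 and N2.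

The alkyne, `C[C:3]#[C:5]OC`, has two different ends. C5 bears a methoxy group, joined through its oxygen, and C3 bears a methyl group. Neither alkyne carbon has a hydrogen. Each of these five atoms therefore carries one substituent outside the nitrogen chain or the triple bond.

Now the bonds. The new bond N1-C5 forms at one end of the chain, and the new bond N2-C3 forms at the other. Two bonds form and none breaks. Across N1-C5, a nitrogen bearing a methyl group meets the carbon bearing the methoxy group. Across N2-C3, the nitrogen bearing the trifluoroacetyl group meets the carbon bearing a methyl group. N1-N7 drops to a single bond, and C5-C3 drops to a double bond. The formal charges on N7 and N2 are gone in the drawn product.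

That product, `CO[C:5]1=[C:3](C)[N:2](C(=O)C(F)(F)F)[N:7](C)[N:1]1C`, is a ring of five atoms: three nitrogens in a row and two carbons joined by a double bond. The trifluoroacetyl group, the methoxy group and the three methyl groups come through as drawn, each on the atom that held it, and none of their own bonds changes. At the saddle point, the reacting atoms N1, N7, N2, C3 and C5 form a ring of five atoms.

Counted from the complex of the two partners, the energies are electronic, at B3LYP-D3(BJ)/def2-SVP in the gas phase; how far a bond has come is measured by the share made of its change in Wiberg bond order from end to end of the path. The step has a barrier of 16.3 kcal/mol and a reaction energy of -54.5 kcal/mol. At the saddle point N1-C5 measures 2.05 Å (bond order 0.37) and N2-C3 measures 2.27 Å (bond order 0.26). On the mean the two forming bonds have come 30% of their way at the saddle point; the 158 steps of its class computed alike show a median of 30%, eight of ten between 28% and 32%: this step lies inside that span. Up to a reaction energy of -51.5 kcal/mol, their median, these steps make up the more downhill half, with saddle points at a median of 29%; the other half at 30%: within a point of each other: in this class the two halves do not part; this step is of the more downhill half. Its class beside two others computed alike, in the order of their median reaction energies; each gives that median and the median of how far the bonds have come at the saddle points: this step's class, 158 steps: -51.5 kcal/mol, 30%; a Claisen-type [3,3]-sigmatropic rearrangement of an allyl vinyl or allyl aryl ether, sulfide or amine, 2,117 steps: -16.3 kcal/mol, 44%; a loss of dinitrogen from a 2,5-disubstituted tetrazole to a nitrile imine, 74 steps: +20.4 kcal/mol, 68%. A next step of this step's class has 2 points to allow for around the class's median: eight of ten or more of its steps keep within that.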